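`C/[C:9](CC#N)=[S+:5]\[O-:8].N#C[C:4]#[C:6]C#N`

On C9 of the first reactant sit a methyl group and a cyanomethyl group, and a double bond joins C9 to S5, which bears the positive formal charge and carries O8 with the negative one. In the second reactant, C4 and C6 share a triple bond, and each of them bears a cyano group. The reaction as drawn is `C/[C:9](CC#N)=[S+:5]\[O-:8].N#C[C:4]#[C:6]C#N>>C[C@:9]1(CC#N)[S:5][O:8][C:6](C#N)=[C:4]1C#N`. As drawn, from left to right, this step is a 1,3-dipolar cycloaddition of a sulfine (a thiocarbonyl oxide) to an alkyne.

Two bonds form, C9-C4 and O8-C6. C9-S5 drops to a single bond, and the triple bond between C4 and C6 is a double bond in the product. At the saddle point the reacting atoms form a ring of five atoms. That saddle point and the minima on both sides were optimised at B3LYP-D3(BJ)/def2-SVP, and every other level discussed here is a single point on those geometries. How high is the barrier at each of these levels? What reaction energy belongs to each?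

Energies are given in electronic energy at B3LYP-D3(BJ)/def2-SVP in the gas phase, unless something else is named, and a barrier is counted from the separated molecules. For the optimised saddle point the calculation returns a barrier of 10.3 kcal/mol in electronic energy above the separated molecules at B3LYP-D3(BJ)/def2-SVP in the gas phase. A change of basis set alone yields a barrier of 18.2 kcal/mol in electronic energy above the separated molecules at B3LYP-D3(BJ)/def2-TZVP//B3LYP-D3(BJ)/def2-SVP in the gas phase. The next two single points share a functional and differ in basis set. One of them comes to a barrier of 12.4 kcal/mol in electronic energy above the separated molecules at M06-2X/6-31G(d)//B3LYP-D3(BJ)/def2-SVP in the gas phase. Its partner gives a barrier of 14.0 kcal/mol in electronic energy above the separated molecules at M06-2X/6-311+G(d,p)//B3LYP-D3(BJ)/def2-SVP in the gas phase. The last two share a basis set and differ in functional. The first of these arrives at a barrier of 22.8 kcal/mol in electronic energy above the separated molecules at ωB97X-D/def2-TZVP//B3LYP-D3(BJ)/def2-SVP in the gas phase. The second stands at a barrier of 19.3 kcal/mol in electronic energy above the separated molecules at ωB97M-V/def2-TZVP//B3LYP-D3(BJ)/def2-SVP in the gas phase.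

The two ends of the step can be treated in the same sequence. For the optimised minima the calculation has a -57.2 kcal/mol reaction energy in electronic energy between the separate, relaxed molecules of the two sides at B3LYP-D3(BJ)/def2-SVP in the gas phase. The change of basis set yields a -40.9 kcal/mol reaction energy in electronic energy between the separate, relaxed molecules of the two sides at B3LYP-D3(BJ)/def2-TZVP//B3LYP-D3(BJ)/def2-SVP in the gas phase. The pair sharing a functional gives a -63.9 kcal/mol reaction energy in electronic energy between the separate, relaxed molecules of the two sides at M06-2X/6-31G(d)//B3LYP-D3(BJ)/def2-SVP in the gas phase and a -59.4 kcal/mol reaction energy in electronic energy between the separate, relaxed molecules of the two sides at M06-2X/6-311+G(d,p)//B3LYP-D3(BJ)/def2-SVP in the gas phase. The pair sharing a basis set gives a -47.4 kcal/mol reaction energy in electronic energy between the separate, relaxed molecules of the two sides at ωB97X-D/def2-TZVP//B3LYP-D3(BJ)/def2-SVP in the gas phase and a -51.4 kcal/mol reaction energy in electronic energy between the separate, relaxed molecules of the two sides at ωB97M-V/def2-TZVP//B3LYP-D3(BJ)/def2-SVP in the gas phase.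

What remains is the distance of each single point from the starting barrier, taken in the same sequence. For the change of basis set, set against B3LYP-D3(BJ)/def2-SVP, B3LYP-D3(BJ)/def2-TZVP//B3LYP-D3(BJ)/def2-SVP raises the barrier, counted from the separated molecules, by 7.9 kcal/mol, both in electronic energy in the gas phase. For the pair sharing a functional, set against B3LYP-D3(BJ)/def2-SVP, M06-2X/6-31G(d)//B3LYP-D3(BJ)/def2-SVP raises the barrier, counted from the separated molecules, by 2.1 kcal/mol, both in electronic energy in the gas phase. Its partner has its own figure: set against B3LYP-D3(BJ)/def2-SVP, M06-2X/6-311+G(d,p)//B3LYP-D3(BJ)/def2-SVP raises the barrier, counted from the separated molecules, by 3.7 kcal/mol, both in electronic energy in the gas phase. For the pair sharing a basis set, set against B3LYP-D3(BJ)/def2-SVP, ωB97X-D/def2-TZVP//B3LYP-D3(BJ)/def2-SVP raises the barrier, counted from the separated molecules, by 12.5 kcal/mol, both in electronic energy in the gas phase. The final entry in the sequence is this: set against B3LYP-D3(BJ)/def2-SVP, ωB97M-V/def2-TZVP//B3LYP-D3(BJ)/def2-SVP raises the barrier, counted from the separated molecules, by 9.0 kcal/mol, both in electronic energy in the gas phase.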